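In the hydrogen member, `[CH:1]#[N+:2][O-:5].C/[N:6]=[CH:8]/CC(F)F>>C[N:6]1[CH:1]=[N:2][O:5][C@H:8]1CC(F)F`, a hydrogen atom sits on C1, which is triple-bonded to N2, and N2 in turn is joined to O5, with a formal plus charge on N2 and a formal minus charge on O5. The other reactant, `C/[N:6]=[CH:8]/CC(F)F`, carries a methyl group on N6 and a difluoroethyl group on C8, the two ends of its double bond N6-C8. The methyl member differs in one group: `C[C:1]#[N+:2][O-:5]` takes the place of `[CH:1]#[N+:2][O-:5]`, and the other reactant stays as drawn. Two bonds form in each member, C1-N6 and O5-C8, and the product `C[N:6]1[CH:1]=[N:2][O:5][C@H:8]1CC(F)F` holds a five-membered ring of C1, N2, O5, C8 and N6. In that drawn product C1-N2 is a double bond, while N2-O5 and N6-C8 are single bonds. The methyl product is `C[C:1]1=[N:2][O:5][C@H:8](CC(F)F)[N:6]1C`. The varied group sits directly on C1, an atom of a forming bond; O5, at the other end of the three-atom unit, lies two bonds away from C1. C8 and N6 carry the same groups in both members.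

How high is the barrier in each member, and what does the change on C1 do to it? Where does each step end? At the transition state, how long are C1-N6, the bond at the changed atom, and O5-C8, the bond at the other end of the unit, and how far has each come?

Energies come first. Unless something else is named, barriers are counted from the separated molecules and given in electronic energy, in the gas phase, at ωB97M-V/def2-TZVP//B3LYP-D3(BJ)/def2-SVP. For the barrier, from the hydrogen member to the methyl member the barrier in electronic energy above the separated molecules at ωB97M-V/def2-TZVP//B3LYP-D3(BJ)/def2-SVP in the gas phase goes down by 2.1 kcal/mol, from 11.8 kcal/mol to 9.7 kcal/mol. For comparison, the barrier in electronic energy above the separated molecules at B3LYP-D3(BJ)/def2-SVP in the gas phase for the hydrogen member, 6.9 kcal/mol, is higher than that for the methyl member, 5.4 kcal/mol. At the end of the step, the reaction energy in electronic energy between the separate, relaxed molecules of the two sides at ωB97M-V/def2-TZVP//B3LYP-D3(BJ)/def2-SVP in the gas phase for the hydrogen member, -45.5 kcal/mol, is higher than that for the methyl member, -46.9 kcal/mol.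

Next comes the transition state of each member, where the reacting atoms form a ring of five atoms. For the progress of the bonds, by bond order is meant the Wiberg bond order in the IAO basis, at B3LYP-D3(BJ)/def2-SVP. The transition state is early in both members. The change was made on C1, and the bond to look at is C1-N6. The hydrogen member shows lengths of 1.99 Å for C1-N6 and 2.62 Å for O5-C8 at the transition state of the hydrogen member, and the methyl member shows lengths of 2.01 Å for C1-N6 and 2.46 Å for O5-C8 at the transition state of the methyl member. Set side by side, the two members are about the same in the C1-N6 distance, the share of its change in bond order that C1-N6 has made and the share of its change in bond order that O5-C8 has made, all at the transition state. Within the hydrogen member, C1-N6 is further along than O5-C8 at the transition state of the hydrogen member. The remaining forming bond is O5-C8, which closes the ring at the oxygen end. How long is it in the two members? O5-C8 at the transition state of the hydrogen member, 2.62 Å, is longer than that bond at the transition state of the methyl member, 2.46 Å. Does the barrier go along with the O5-C8 distance in this pair? In this pair the lower barrier in electronic energy above the separated molecules at ωB97M-V/def2-TZVP//B3LYP-D3(BJ)/def2-SVP in the gas phase goes with the shorter O5-C8 distance at the transition state.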